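`CC[N+:7](=[CH2:9])[O-:2].FC(F)[C:5]#[CH:8]>>CC[N:7]1[CH2:9][C:5](C(F)F)=[CH:8][O:2]1`

`C1CC1[N+:7](=[CH2:9])[O-:2].FC(F)[C:5]#[CH:8]>>FC(F)[C:5]1=[CH:8][O:2][N:7](C2CC2)[CH2:9]1`

The pair shown is made of two reactions of a single class: each time, from left to right as drawn, a 1,3-dipolar cycloaddition of a nitrone to an alkyne.

One group separates the two reactions: the substituent on N7 is an ethyl group in the ethyl member and a cyclopropyl group in the cyclopropyl member. The left-hand side of each reaction holds two separate molecules, a nitrone and an alkyne. In the nitrone, N7 carries a positive formal charge, a double bond to the methylene carbon C9 and a single bond to O2, which carries a negative formal charge. In the alkyne, a triple bond joins C5, which bears a difluoromethyl group, to C8, which bears hydrogen. The right-hand side of each reaction is one neutral molecule with a five-membered ring of N7, C9, C5, C8 and O2. Two bonds are new there: C9-C5 and O2-C8. No bond breaks outright. C9-N7 drops to a single bond, the triple bond C5-C8 becomes a double bond, and the formal charges on N7 and O2 are gone. The varied group is attached directly to N7 on both sides: to the nitrone nitrogen on the left-hand side and to the ring nitrogen on the right-hand side. N7 is thus an atom whose bonds change, and none of the changed bonds lies within the group.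

What is compared throughout is the electronic reaction energy in the gas phase; reaction energies are ranked with their signs, the more negative being the lower, and not ranked at 1.0 kcal/mol or less apart; the same structures, those optimised at B3LYP-D3(BJ)/def2-SVP, are used at both levels; either member's reaction energy is a difference between the separate, relaxed molecules of the two sides: right-hand side less left-hand side.

The reaction energies at B3LYP-D3(BJ)/def2-SVP are -56.0 kcal/mol (the ethyl member) and -56.4 kcal/mol (the cyclopropyl member); neither is named as the lower, since 0.4 kcal/mol is too close to call.

Taken at ωB97M-V/def2-TZVP, the reaction energy is -55.8 kcal/mol in the ethyl member's case and -57.1 kcal/mol in the cyclopropyl member's: the cyclopropyl member is lower in reaction energy by 1.3 kcal/mol.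

The difference, the cyclopropyl member's reaction energy less the ethyl member's, is what a formal exchange would cost or give: the cyclopropyl member's reaction forwards together with the ethyl member's backwards.

Putting ωB97M-V/def2-TZVP in place of B3LYP-D3(BJ)/def2-SVP shifts the ethyl member's reaction energy by +0.2 kcal/mol and the cyclopropyl member's by -0.7 kcal/mol; the difference between the two changes by 0.9 kcal/mol, from -0.4 kcal/mol to -1.3 kcal/mol.

For this class the count runs over 474 pairs, which draw on 451 reactions: 0.7 kcal/mol is the median size of a difference's change, 1.0 kcal/mol that of a reaction energy's shift; in eight pairs out of ten the change is 1.9 kcal/mol or less; a lower member is named at B3LYP-D3(BJ)/def2-SVP in 310 pairs; at ωB97M-V/def2-TZVP that member stays lower in 280, gives way in 1, and the call is too close in 29; this pair was itself counted for the class.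

For a pair of the class that was not counted, the difference at ωB97M-V/def2-TZVP can be put equal to the one at B3LYP-D3(BJ)/def2-SVP, a rule that is off by 1.9 kcal/mol or less eight times out of ten; in 280 of the 310 ranked pairs the lower member stays the same; for a single reaction energy the median shift is 1.0 kcal/mol: above a difference's 0.7 kcal/mol, yet under twice that; the counts compare one setting with the other and give no verdict on either level.

For this pair the rule is off by 0.9 kcal/mol, a miss within the 1.9 kcal/mol that covers eight pairs in ten; and a ranking is possible at ωB97M-V/def2-TZVP (the cyclopropyl member lower) but not at B3LYP-D3(BJ)/def2-SVP.

How often such an estimate holds was counted on some computed cases of the class; for further cases it may hold less often.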